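The fluoro member, as drawn: `C=C/[CH:3]=[N+:8](/C)[O-:9].FC[C:5]#[CH:1]>>C=C[C@H:3]1[N:8](C)[O:9][C:5](CF)=[CH:1]1`. The trifluoromethoxy member, as drawn: `C=C/[CH:3]=[N+:8](/C)[O-:9].FC(F)(F)OC[C:5]#[CH:1]>>C=C[C@@H:3]1[N:8](C)[O:9][C:5](COC(F)(F)F)=[CH:1]1`. The two reactions shown share their class: either one, taken from left to right as drawn, is a 1,3-dipolar cycloaddition of a nitrone to an alkyne.

Both members hold the same nitrone on the left-hand side: C3 double-bonded to N8, N8 carrying the positive charge and O9 the negative one, with a vinyl group on C3 and a methyl group on N8. The other left-hand molecule is a terminal alkyne, C1 triple-bonded to C5, with a methylene carbon on C5. On the right-hand side of each reaction stands one molecule, with a five-membered ring of C3, N8, O9, C5 and C1. Two bonds are new there, for both members alike: C3-C1 forms and O9-C5 forms. The C3-N8 double bond drops to a single bond, the C1-C5 triple bond is gone with a C1-C5 double bond in its place, and the formal charges on N8 and O9 are gone. The one group that is changed hangs on the methylene carbon: a fluorine atom in the fluoro member, and a trifluoromethoxy group, attached through its oxygen, in the trifluoromethoxy member. It sits not on an atom whose bonds change but on a neighbour of one: on both sides, the methylene carbon stands between it and C5.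

In the solvent model no structure is relaxed again: reactants and products stand as optimised in the gas phase; the four reaction energies are electronic energies, computed at B3LYP-D3(BJ)/def2-SVP; reaction energies are ranked with their signs, the more negative being the lower, and not ranked at 1.0 kcal/mol or less apart; a reaction energy is, for both members, the difference between the separate, relaxed molecules of the two sides, left-hand side subtracted from right-hand side. Taken in the gas phase, the reaction energy is -44.9 kcal/mol in the fluoro member's case and -45.4 kcal/mol in the trifluoromethoxy member's; the two differ by 0.5 kcal/mol: too close to call. For the reaction energy in a conductor-like polarizable continuum model of acetonitrile the calculation returns -38.8 kcal/mol for the fluoro member and -40.3 kcal/mol for the trifluoromethoxy member: a difference of 1.5 kcal/mol, and the trifluoromethoxy member lies lower. Subtracting the fluoro member's reaction energy from the trifluoromethoxy member's gives the energy of a formal exchange: the trifluoromethoxy member's reaction forwards, the fluoro member's backwards. As the medium changes, the fluoro member's reaction energy shifts by +6.1 kcal/mol, the trifluoromethoxy member's by +5.1 kcal/mol: the difference goes from -0.5 kcal/mol to -1.5 kcal/mol, a change of 1.0 kcal/mol. The count for this class covers 301 pairs built from 307 reactions: a pair's difference changes by a median of 0.4 kcal/mol, against 5.4 kcal/mol for a reaction energy alone, both as sizes; in eight pairs out of ten the change is 1.0 kcal/mol or less; for the 193 pairs that can be ranked in the gas phase, the ranking in the conductor-like model of acetonitrile is the same in 174, reversed in none and too close to call in 19; this pair was itself counted. On a further pair from this class, carry the difference in the gas phase over unchanged; eight times out of ten the difference in the conductor-like model of acetonitrile lies within 1.0 kcal/mol of that; the ranking is kept in 174 of 193 ranked pairs; one reaction energy alone shifts by 5.4 kcal/mol in the median, at least double the 0.4 kcal/mol of a difference; the accuracy of the continuum model is not what these counts test. This pair: a change of 1.0 kcal/mol in the difference, within the 1.0 kcal/mol that covers eight pairs in ten; in the gas phase no lower member can be named, while in the conductor-like model of acetonitrile the trifluoromethoxy member lies lower.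

How often such an estimate holds was counted on some computed cases of the class; for further cases it may hold less often.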